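Which bonds change in the step `C[CH:8]=[N+:1]=[N-:9].CN(C)[CH:3]=[CH2:2]>>CN(C)[C@@H:3]1[N:9]=[N:1][C@@H:8](C)[CH2:2]1`, and how high is its barrier?

At the transition state the reacting atoms form a ring of five atoms, which runs C8, N1, N9, C3, C2 and back to C8. Three of these atoms come from the diazo compound `C[CH:8]=[N+:1]=[N-:9]`: C8 carries a methyl group and one hydrogen, N1 is the central nitrogen with the formal plus charge, and N9 is the terminal nitrogen with the formal minus charge. The other two come from the enamine `CN(C)[CH:3]=[CH2:2]`: C3 carries the dimethylamino group and one hydrogen, C2 is the methylene end, and C2-C3 is the carbon-carbon double bond.

The ends of the diazo unit are C8 and N9, and the ends of the double bond are C2 and C3. The product `CN(C)[C@@H:3]1[N:9]=[N:1][C@@H:8](C)[CH2:2]1` joins C8 to C2 and N9 to C3. So C8-C2 forms and N9-C3 forms, and these are the two new bonds of the step. C8-N1 drops to a single bond, and C2-C3 drops to a single bond. N1-N9 is drawn as a double bond in both the diazo compound and the product.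

No hydrogen moves and no atom leaves: every atom of the two reactants stands in the product. The methyl group stays on C8, and the dimethylamino group stays on C3. The product ring holds C3, N9, N1, C8 and C2 in that order, with N9 and N1 as neighbours and C2 as its one methylene. As drawn, the product bears no formal charges, and C3 and C8 are its two stereocentres. The question left is how high the saddle point stands on the way to this ring.

Energies are electronic, at B3LYP-D3(BJ)/def2-SVP; the barrier is counted from the complex of the two partners; each number in a solvent rests on single points at the gas-phase geometries and is set against the gas phase; 0.5 kcal/mol or less counts as about the same. The calculation gives the ring closure a barrier of 18.7 kcal/mol in the gas phase. In acetonitrile the conductor-like model lowers the barrier by 0.3 kcal/mol and SMD lowers it by 0.4 kcal/mol: both count as about the same as in the gas phase. In toluene the conductor-like model lowers the barrier by 0.1 kcal/mol and SMD lowers it by 0.2 kcal/mol: both count as about the same as in the gas phase. Between the two solvents in the conductor-like model the barrier differs by 0.2 kcal/mol, which counts as about the same. The charges are IAO charges. The labelled atoms are C8, N1 and N9 of the diazo unit and C2 and C3 of the enamine, and at them C8-C2 and N9-C3 form, while C8-N1 drops to a single bond and C2-C3 drops to a single bond. The labelled atoms bear 0.30 e less charge, whatever its sign, at the transition state than at the reactant end of the path. Take 100 steps computed alike whose labelled atoms bear over 0.10 e less charge, signs aside, at the transition state: acetonitrile in the conductor-like model lowers the barrier in 31 of them, leaves it about the same in 38 and raises it in 31; this step is among the 38 with about the same barrier; in SMD acetonitrile leaves this step's barrier about the same.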